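Look at the groups that sit on and next to the reacting atoms as you read this reaction: `c1cc([C:6]([CH:7]=[C:1]=[O:4])=[O:10])ccn1.C[C:8]#[C:5]C>>C[c:8]1[o:10][c:6](-c2ccncc2)[cH:7][c:1](=[O:4])[c:5]1C`. The step drawn here, read from left to right, is a [4+2] cycloaddition of an alpha-oxoketene with an alkyne to a 4H-pyran-4-one.

What sits at C6 in `[O:4]=[C:1]=[CH:7][C:6](=[O:10])c1ccncc1`? A pyridine ring, joined through the ring carbon opposite the nitrogen, and the oxygen O10, doubly bonded to C6 as a ketone. Next to C6 stands C7, which bears one hydrogen and is doubly bonded to C1. C1 in turn carries a double bond to O4, and the run of C7, C1 and O4 is the ketene unit. And the alkyne? In `C[C:8]#[C:5]C`, C8 and C5 are joined by a triple bond, and each of them bears one methyl group.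

Which bonds must change? Two bonds form, and each joins one partner to the other: the new bond O10-C8 links the ketone oxygen to one alkyne carbon, and the new bond C1-C5 links the central ketene carbon to the other alkyne carbon. Inside the oxoketene, O10-C6 drops to a single bond, C6-C7 rises to a double bond, and C7-C1 drops to a single bond. In the alkyne part, C8-C5 passes from a triple bond to a double bond.

Where does that leave you? With a new six-membered ring that contains O10. In it, C8 and C5 each bear a methyl group, C6 bears the pyridine ring, C7 bears its hydrogen, and C1 bears O4 as a ring ketone.

Gas phase, electronic energies, barriers from the separated molecules; the geometries come from B3LYP-D3(BJ)/def2-SVP. Between B3LYP-D3(BJ)/def2-SVP and B3LYP-D3(BJ)/def2-TZVP this step's barrier moves by +3.4 kcal/mol: from 12.6 kcal/mol to 16.0 kcal/mol. Eight of ten of the 47 steps of its class computed alike show a move between +2.9 kcal/mol and +4.1 kcal/mol, with a median of +3.4 kcal/mol: this step lies inside that span. What to allow for on a next step of this class computed alike: 0.7 kcal/mol around the barrier at B3LYP-D3(BJ)/def2-SVP with the class's median added, as in eight of ten or more of these steps. Held against this step: the sum, 16.0 kcal/mol, lies 0.0 kcal/mol from the barrier at B3LYP-D3(BJ)/def2-TZVP, 16.0 kcal/mol: inside the allowance.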